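What sits on the reacting atoms, before any energy is asked for? Take the chloro member as drawn: `Cl/[CH:2]=[CH:7]/[CH:4]=[CH2:3].C[C:5](C)=[CH:8]C=O>>C[C:5]1(C)[CH2:3][CH:4]=[CH:7][C@@H:2](Cl)[C@H:8]1C=O`. The diene `[CH2:3]=[CH:4]/[CH:7]=[CH:2]/Cl` has an open methylene end at C3 and carries chlorine at its other end, C2. The partner `C[C:5](C)=[CH:8]C=O` bears two methyl groups on C5 and a formyl group on C8. Two bonds form, C3-C5 and C2-C8, and the product `C[C:5]1(C)[CH2:3][CH:4]=[CH:7][C@@H:2](Cl)[C@H:8]1C=O` contains a ring of six atoms. C4-C7 rises to a double bond. Each of C3-C4, C7-C2 and C5-C8 drops to a single bond. The new bond C3-C5 joins a bare methylene carbon to a carbon with two methyl groups, and the new bond C2-C8 joins two carbons that each hold one group.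

What changes across the series? The group on C2 changes, and C2 is itself a reacting atom. C5, C8 and the formyl group stay the same in all four members. The bromo member starts from `[CH2:3]=[CH:4]/[CH:7]=[CH:2]/Br`, the fluoro member from `[CH2:3]=[CH:4]/[CH:7]=[CH:2]/F` and the nitro member from `[CH2:3]=[CH:4]/[CH:7]=[CH:2]/[N+](=O)[O-]`. As drawn, the members fall into two sets. In the chloro, bromo and fluoro members a halogen atom is bonded directly to C2. In the nitro member that atom is a nitrogen, with a formal positive charge and two oxygens attached.

What could such a group do to the barrier? The forecaster reasoned that the conjugated aldehyde would accept electron density from the diene. It reasoned that whatever drained the diene should raise the barrier. The forecaster expected the nitro group to act as a strong electron sink and to give the highest barrier of the four. Fluorine was expected to hold its electrons most tightly and to leave its diene the least reactive of the halogen members. Bromine, as the least electronegative and most polarizable halogen, should raise the donor ability of its diene the most. Chlorine was expected to fall between them. The forecaster concluded that the barriers would climb from bromo through chloro and fluoro to nitro.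

Testing that needs a clear footing for every energy, and the footing is this: energies are given in electronic energy at ωB97M-V/def2-TZVP//B3LYP-D3(BJ)/def2-SVP in the gas phase and a barrier is counted from the separated molecules, unless something else is named.

How do the four barriers stand, then? On their ordering: the blind forecast that the barriers would rise in the order the bromo member, the chloro member, the fluoro member and the nitro member stays open: the calculation does not settle it: in rising order of the barrier in electronic energy above the separated molecules at ωB97M-V/def2-TZVP//B3LYP-D3(BJ)/def2-SVP in the gas phase: the nitro member, 20.9 kcal/mol, and the bromo member, 21.2 kcal/mol, and the chloro member, 21.2 kcal/mol, and the fluoro member, 21.2 kcal/mol, about the same. Across the four members the calculation finds a range of 0.3 kcal/mol between the lowest and the highest value of the barrier in electronic energy above the separated molecules at ωB97M-V/def2-TZVP//B3LYP-D3(BJ)/def2-SVP in the gas phase in the series.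

A sceptic will next ask what else can be set beside these barriers, one quantity at a time. Start with the energy of the whole step. The chloro member comes out with a reaction energy of -42.3 kcal/mol in electronic energy between the separate, relaxed molecules of the two sides at ωB97M-V/def2-TZVP//B3LYP-D3(BJ)/def2-SVP in the gas phase for the chloro member. Its bromine counterpart has a reaction energy of -43.0 kcal/mol in electronic energy between the separate, relaxed molecules of the two sides at ωB97M-V/def2-TZVP//B3LYP-D3(BJ)/def2-SVP in the gas phase for the bromo member. For fluorine the calculation arrives at a reaction energy of -42.1 kcal/mol in electronic energy between the separate, relaxed molecules of the two sides at ωB97M-V/def2-TZVP//B3LYP-D3(BJ)/def2-SVP in the gas phase for the fluoro member. The remaining case shows a reaction energy of -41.3 kcal/mol in electronic energy between the separate, relaxed molecules of the two sides at ωB97M-V/def2-TZVP//B3LYP-D3(BJ)/def2-SVP in the gas phase for the nitro member.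

What about the geometry at the saddle point, where the methylene end meets the carbon with two methyl groups? Here the optimised structures place the members like this: in rising order of the length of C3-C5 at the transition state: the bromo member, 2.04 Å, and the chloro member, 2.04 Å, about the same; the nitro member, 2.08 Å, and the fluoro member, 2.09 Å, about the same.

Distances need a companion measure, the change in bonding itself. The bond orders are of Wiberg's kind, in the IAO basis, at B3LYP-D3(BJ)/def2-SVP. Where on the path do these saddle points stand? The transition state is early in all four members.

Do the two new bonds keep pace with each other? C3-C5 has made 49% of its change in bond order at the transition state of the chloro member, and C2-C8 has made 26% of its change in bond order. With bromine, C3-C5 has made 50% of its change in bond order at the transition state of the bromo member, and C2-C8 has made 26% of its change in bond order. With fluorine, C3-C5 has made 47% of its change in bond order at the transition state of the fluoro member, and C2-C8 has made 26% of its change in bond order. In the last case, C3-C5 has made 47% of its change in bond order at the transition state of the nitro member, and C2-C8 has made 27% of its change in bond order.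

One number can state the evenness of that change for each member. The saddle points show a synchronicity of 0.69 at the transition state of the chloro member and a synchronicity of 0.68 at the transition state of the bromo member. Beside them stand a synchronicity of 0.72 at the transition state of the fluoro member and a synchronicity of 0.74 at the transition state of the nitro member.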